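Which bonds have to be made and which broken, atom by atom, in `CCOC1=[CH:7][C@:8]2(C)[N:9]=[N:4][C@H:1]1[N:3]=[N:5]2>>CCOc1[cH:1][n:4][n:9][c:8](C)[cH:7]1.[N:3]#[N:5]`?

As drawn, from left to right, this step is a retro-Diels-Alder loss of dinitrogen from the bicyclic adduct of an azine and an alkyne.

Two bonds have to break: C8-N5 and N3-C1. Among atoms that are unbonded on the left, no pair ends up bonded on the right, and no new bond forms between separate atoms.

What is the molecule on the left? It is a bicycle with C1 and C8 as its bridgeheads. Three bridges of two atoms each join them: N3 and N5, with a double bond between them; N4 and N9, also double bonded; and C7 with an unlabelled carbon, a carbon-carbon double bond.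

What stands on the right? There are two molecules. One is dinitrogen, made of N3 and N5, and N5-N3 rises to a triple bond. The other is a pyridazine, a six-membered ring whose atoms run C1, N4, N9, C8, C7 and the unlabelled carbon. In this ring C8-N9, C8-C7 and C1-N4 gain double-bond character, and N4-N9, drawn double on the left, is a ring bond.

What sits at the reacting atoms? C8 carries a methyl group and C1 a hydrogen. Both are drawn as stereocentres on the left and carry no stereo mark on the right. The unlabelled carbon, bonded to C1, bears the ethoxy group.

One set of geometries, optimised at B3LYP-D3(BJ)/def2-SVP, serves both levels; reaction energies are differences between the separate, relaxed molecules of the two sides; the comparison is of electronic energies in the gas phase.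

At B3LYP-D3(BJ)/def2-SVP this step's reaction energy is -61.8 kcal/mol; at B3LYP-D3(BJ)/def2-TZVP it is -65.9 kcal/mol, a shift of -4.1 kcal/mol.

Over 44 counted steps of this class, the shift has its median at -4.2 kcal/mol; -4.5 kcal/mol to -4.0 kcal/mol holds eight of ten; among those counted, this step lies inside that span.

For a further step in this class, take 4.2 kcal/mol off the value at B3LYP-D3(BJ)/def2-SVP, and the result estimates that step's reaction energy at B3LYP-D3(BJ)/def2-TZVP, give or take 0.3 kcal/mol (how far that span reaches from its median); it is the shift's spread that the margin measures: how near either level comes to the true value is another matter.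

On this step: -61.8 kcal/mol less 4.2 kcal/mol gives -66.0 kcal/mol, against -65.9 kcal/mol at B3LYP-D3(BJ)/def2-TZVP, a gap of 0.1 kcal/mol, inside the margin.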